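How high is the barrier when an iron pincer hydride delivers hydrogen to the ketone of a fused bicyclic urea? The step is this one: `O=C(Nc1ccnc(Cl)n1)N1CC[C:5](=[O:9])[C@H]2CCCC[C@H]21.[FeH2:4]<-1<-2(<-[C-]#[O+])<-[NH:6](CC[P:3]2(C(C)C)C(C)C)CC[P:2]1(C(C)C)C(C)C>>[FeH+:4]<-1<-2(<-[C-]#[O+])<-[P:3](C(C)C)(C(C)C)CC[NH:6]1CC[P:2]2(C(C)C)C(C)C.O=C(Nc1ccnc(Cl)n1)N1CC[C@H:5]([O-:9])[C@H]2CCCC[C@H]21`

What happens here is the shift of a hydride from a pincer complex of iron to a carbonyl group, as far as the ion pair. Arrows in the drawing mark ligands that give both electrons of the bond. The structures and energies are those of the neural network potential OrbMol v2. Reading the starting drawing, we find two hydrides on the metal, H4a and H4b, and the nitrogen N6 carrying its own hydrogen, H6. At the start Fe4 holds carbon monoxide and an amine pincer with two diisopropylphosphino arms. Ethylene bridges link N6 to P2 and to P3, and the pincer holds Fe4 through all three of these atoms. The ketone carbon C5, double-bonded to O9, belongs to a six-membered ring containing a nitrogen atom. That ring is fused to a cyclohexane ring, and its nitrogen carries the urea, which ends in a chloropyrimidine. As the drawing has it, C5-H4a forms while Fe4-H4a breaks. In the drawn end, Fe4 bears a positive charge, O9 bears a negative charge, and C5 has become a stereocentre carrying the former H4a.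

The drawing leaves several matters open. Do the partners begin apart or together? In which spin state does the metal react? How far has H4a travelled at the saddle point? Does H4a lose all contact with the metal, and what becomes of H6 and the ions after the step?

The two drawn molecules form a single complex at the start. The complex was computed as a singlet throughout. No bond lengths are given for the start and the end, as too few were checked. Fe4-H4a is 1.66 Å at the saddle point, and C5-H4a measures 1.72 Å at the saddle point. O9-C5 is 1.24 Å at the transition state, and O9···H6 reads 2.01 Å at the transition state. At the saddle point N6-H6 is 1.03 Å, and at the transition state Fe4-H4b reads 1.54 Å. The pincer arms complete the picture: at the transition state Fe4-P3 stands at 2.23 Å, and Fe4-P2 is 2.21 Å in the transition structure. After the step, the connections tell the rest. Though it is not drawn, at the end H4a is still held by Fe4 as well. At the end H6 is still on N6 and holds O9, and the two ions lie together as a pair.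

The energies come last. OrbMol v2 was fitted to ωB97M-V/def2-TZVPD; a small network trained at that level on like steps corrected the electronic energies. Electronic energies hold no zero-point energy, and a hydrogen moves in this step. Barriers are counted from the starting form, as gas-phase electronic energy. This step has a barrier that comes to 8.4 kcal/mol. Just one starting arrangement and conformer of the partners was followed. The end lies 2.1 kcal/mol above the start. The earlier and later steps of the cycle were not calculated.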